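What does "the barrier" of this step mean, given that one saddle point can be quoted as several correct numbers? In `O=C(C(F)(F)F)[C:4]#[N+:6][S-:1]`, C4 bears a carbonyl group that carries a trifluoromethyl group, C4 is triply bonded to N6, and N6 bears S1, with a formal positive charge on N6 and a formal negative charge on S1. In `CO[C@H](C)[CH:3]=[O:9]`, C3 and O9 make up an aldehyde group, and the carbon next to C3 bears a methoxy group and a methyl group. The product as drawn is `CO[C@H](C)[C@H:3]1[C:4](C(=O)C(F)(F)F)=[N:6][S:1][O:9]1`. Two bonds form, C4-C3 and S1-O9, and the ring of the product runs through C3, C4, N6, S1 and O9. C4-N6 is drawn triple on the left and double on the right, and C3-O9 drops to a single bond. As drawn, from left to right, this step is a 1,3-dipolar cycloaddition of a nitrile sulfide to a carbonyl group. This way round is computed here as a rival to the other one; whether partners of these two kinds take it in an experiment is not said here.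

A barrier needs a zero, and this step has two molecules on its left side, which leaves two candidates: the separated molecules and the complex that they form. Where does the count begin, how far apart do the two zeros lie, and what do other levels make of the same geometries? Barriers are counted from the separated molecules; unless something else is named they are given in electronic energy, in the gas phase, at ωB97M-V/def2-TZVP//B3LYP-D3(BJ)/def2-SVP. The climb to the saddle point then comes out as a barrier of 9.3 kcal/mol in electronic energy above the separated molecules at ωB97M-V/def2-TZVP//B3LYP-D3(BJ)/def2-SVP in the gas phase. The other starting point gives a barrier of 17.0 kcal/mol in electronic energy above the complex of the two partners at ωB97M-V/def2-TZVP//B3LYP-D3(BJ)/def2-SVP in the gas phase.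

How far apart do the two zeros lie at the level on which the geometries were optimised? Counted from the complex of the two partners the barrier in electronic energy at B3LYP-D3(BJ)/def2-SVP in the gas phase is 11.8 kcal/mol higher than counted from the separated molecules. One caution: in a basis of this size each partner borrows the other's basis functions once the two are close, which lowers the complex and the transition state by a few kcal/mol against the separated molecules (basis-set superposition).

Now the level changes while the geometries stay as they are. Side by side, the barrier in electronic energy above the separated molecules in the gas phase, always with the saddle point and the minima on both sides as optimised at B3LYP-D3(BJ)/def2-SVP, comes to 5.7 kcal/mol at B3LYP-D3(BJ)/def2-SVP, 6.0 kcal/mol at B3LYP-D3(BJ)/6-31G(d), 12.1 kcal/mol at M06-2X/def2-TZVP, 13.5 kcal/mol at ωB97X-D/def2-TZVP and 9.3 kcal/mol at ωB97M-V/def2-TZVP. Taking the shifts one at a time, in electronic energy in the gas phase, the change from B3LYP-D3(BJ)/def2-SVP to B3LYP-D3(BJ)/6-31G(d)//B3LYP-D3(BJ)/def2-SVP moves the barrier, counted from the separated molecules, by 0.3 kcal/mol, which counts as about the same. Next, in electronic energy in the gas phase, the change from B3LYP-D3(BJ)/def2-SVP to M06-2X/def2-TZVP//B3LYP-D3(BJ)/def2-SVP raises the barrier, counted from the separated molecules, by 6.4 kcal/mol. Finally, in electronic energy in the gas phase, the change from B3LYP-D3(BJ)/def2-SVP to ωB97X-D/def2-TZVP//B3LYP-D3(BJ)/def2-SVP raises the barrier, counted from the separated molecules, by 7.8 kcal/mol.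

Where does the step lead? The step has a -9.7 kcal/mol reaction energy in electronic energy between the minima at the two ends of the path at B3LYP-D3(BJ)/def2-SVP in the gas phase. The same path has a -26.0 kcal/mol reaction energy in electronic energy between the minima at the two ends of the path at ωB97M-V/def2-TZVP//B3LYP-D3(BJ)/def2-SVP in the gas phase.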